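`CC(=O)c1cccc(-[n:4]2[n:5][c:3](C)[o:6][c:8]2=O)c1`

Notes for later: one saddle point and the several barriers it can be given. The heterocycle of the reactant is a five-membered ring with a benzene ring attached to it. N4 carries that benzene ring, and an acetyl group stands meta to N4 on it. N4 is bonded to N5 and C8 within the heterocycle. C3 carries a methyl group and lies between N5 and O6. C8 carries the exocyclic carbonyl oxygen and lies between O6 and N4. As drawn: `CC(=O)c1cccc(-[n:4]2[n:5][c:3](C)[o:6][c:8]2=O)c1>>CC(=O)c1cccc([N-:4][N+:5]#[C:3]C)c1.O=[C:8]=[O:6]`. As drawn, from left to right, this step is a loss of carbon dioxide from a 1,3,4-oxadiazol-2(3H)-one to a nitrile imine.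

So two bonds break, C3-O6 and N4-C8, and none is drawn as forming. C8 and O6 end up in the carbon dioxide. The other product keeps the methyl group on C3 and the aryl group on N4. C3-N5 is drawn there as a triple bond, with a positive formal charge on N5 and a negative one on N4.

What does it take to reach the saddle point? From which starting point is that height counted, and what does a second starting point give? What happens on the same geometries at other levels, and what in a continuum solvent? And where does the step end?

The convention for these notes: unless something else is named, an energy here is an electronic energy at ωB97M-V/def2-TZVP on geometries from B3LYP-D3(BJ)/def2-SVP in the gas phase, and a barrier is counted from the reactant at its lowest located minimum. In the calculation, this step has a barrier in electronic energy above the reactant at its lowest located minimum at ωB97M-V/def2-TZVP//B3LYP-D3(BJ)/def2-SVP in the gas phase that comes to 59.0 kcal/mol.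

The zero comes next. The minimum at the reactant end of the path is a starting point of its own. From there the saddle point has a barrier in electronic energy above the minimum at the reactant end of the path at ωB97M-V/def2-TZVP//B3LYP-D3(BJ)/def2-SVP in the gas phase that comes to 58.6 kcal/mol.

Now the level of theory. The geometries stay put and the energies are recomputed. On the geometries optimised at B3LYP-D3(BJ)/def2-SVP, the saddle point's and those of the minima on both sides, the barrier in electronic energy above the reactant at its lowest located minimum in the gas phase comes to 53.6 kcal/mol at B3LYP-D3(BJ)/def2-SVP, 54.5 kcal/mol at B3LYP/6-31G(d), 58.3 kcal/mol at M06-2X/def2-TZVP, 56.8 kcal/mol at ωB97X-D/6-311+G(d,p) and 59.0 kcal/mol at ωB97M-V/def2-TZVP. Each shift is taken against the level of the geometries. Going through them in turn, in electronic energy in the gas phase, the change from B3LYP-D3(BJ)/def2-SVP to B3LYP/6-31G(d)//B3LYP-D3(BJ)/def2-SVP moves the barrier, counted from the reactant at its lowest located minimum, by 0.9 kcal/mol, which counts as about the same. Next, in electronic energy in the gas phase, the change from B3LYP-D3(BJ)/def2-SVP to M06-2X/def2-TZVP//B3LYP-D3(BJ)/def2-SVP raises the barrier, counted from the reactant at its lowest located minimum, by 4.7 kcal/mol. Then, in electronic energy in the gas phase, the change from B3LYP-D3(BJ)/def2-SVP to ωB97X-D/6-311+G(d,p)//B3LYP-D3(BJ)/def2-SVP raises the barrier, counted from the reactant at its lowest located minimum, by 3.3 kcal/mol.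

Solvent goes last: four continuum treatments, two for each of two solvents. For the first solvent, going from the gas phase to a conductor-like polarizable continuum model of acetonitrile at B3LYP-D3(BJ)/def2-SVP, in electronic energy, lowers the barrier, counted from the reactant at its lowest located minimum, by 4.0 kcal/mol, and going from the gas phase to the SMD (solvation model based on density) continuum model of acetonitrile at B3LYP-D3(BJ)/def2-SVP, in electronic energy, lowers the barrier, counted from the reactant at its lowest located minimum, by 3.8 kcal/mol. For the second solvent, going from the gas phase to a conductor-like polarizable continuum model of toluene at B3LYP-D3(BJ)/def2-SVP, in electronic energy, lowers the barrier, counted from the reactant at its lowest located minimum, by 2.1 kcal/mol, and going from the gas phase to the SMD (solvation model based on density) continuum model of toluene at B3LYP-D3(BJ)/def2-SVP, in electronic energy, lowers the barrier, counted from the reactant at its lowest located minimum, by 2.0 kcal/mol.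

That leaves the end of the step. The step shows a reaction energy in electronic energy between the minima at the two ends of the path at B3LYP-D3(BJ)/def2-SVP in the gas phase that comes to 37.0 kcal/mol. The step has a reaction energy in electronic energy between the minima at the two ends of the path at ωB97M-V/def2-TZVP//B3LYP-D3(BJ)/def2-SVP in the gas phase that comes to 42.7 kcal/mol.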